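A: The forecaster could see the drawn reactant `CC[C@H:7]([CH:5]=[CH2:3])[O:8][C:4](N(C)C)=[CH2:9]`, the product `CC/[CH:7]=[CH:5]\[CH2:3][CH2:9][C:4](N(C)C)=[O:8]`, the bonds that change and the boat shape of the ring of six reacting atoms. What the forecaster could not see was any energy, any distance or any bond order.

B: What do the drawings alone settle?

A: C9-C3 forms and O8-C7 breaks. C4 carries the dimethylamino group and ends as the carbon of an amide carbonyl. C7 carries the ethyl group and ends in the new alkene with C5. The C4-C9 and C3-C5 double bonds drop to single bonds.

B: How did the reasoning toward the geometry go?

A: The forecaster reasoned that the dimethylamino group pushes electron density into the double bond at C4. It reasoned that this push would loosen the bond between oxygen and C7. The ethyl group on C7 was expected to ease that stretching further. The breaking bond should then be well stretched while the new carbon-carbon contact would still be long. The forecaster thought the boat would make the carbon-carbon contact somewhat longer than a chair would.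

B: And the look of the saddle point as a whole?

A: The forecaster judged that both distances would sit roughly midway between bonded and separated values. It concluded that the transition state would be central.

B: And the height of the barrier?

A: The forecaster argued that eclipsing across the boat and a flagpole-like contact of the ethyl group with the C9 methylene would put it above the chair. The chair itself was expected to be moderate. It reasoned that locking the flexible reactant into the cyclic array would add an entropic cost.

B: Then to the calculation, starting with the new carbon-carbon bond.

A: The optimised saddle point has a C9-C3 distance of 2.49 Å at the transition state, against a C9-C3 distance of 1.55 Å at the product end of the path. The blind forecast of 2.35 Å for C9-C3 at the transition state is 0.14 Å shorter than the calculated value and counts as a hit.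

B: What of the bond from oxygen to C7?

A: It starts from an O8-C7 distance of 1.43 Å at the reactant end of the path and the computed saddle point shows an O8-C7 distance of 1.92 Å at the transition state. On that length, the forecast of 2.05 Å for O8-C7 is 0.13 Å longer than the calculated value and counts as a hit.

B: Distances are one gauge. How far have the bonds changed?

A: A word on terms: by bond order is meant the Wiberg bond order in the IAO basis, by charge the IAO charge, at B3LYP-D3(BJ)/def2-SVP. In these terms C9-C3 has made 28% of its change in bond order at the transition state, and O8-C7 has made 53% of its change in bond order. The two forming and breaking bonds have made 40% of their change in bond order on average.

B: Where does that place the saddle point along the way?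

A: The blind forecast that the transition state would be central holds: the transition state is central.

B: Now the energy. Under which convention?

A: Throughout, energies are given in free energy (harmonic, 1 atm) at M06-2X/def2-TZVP//B3LYP-D3(BJ)/def2-SVP in the gas phase, unless something else is named, and a barrier is counted from the reactant at its lowest located minimum. The calculation finds a reaction energy of -29.9 kcal/mol in free energy (harmonic, 1 atm) between the separate, relaxed molecules of the two sides at M06-2X/def2-TZVP//B3LYP-D3(BJ)/def2-SVP in the gas phase.

B: How high is the climb?

A: The boat saddle point stands for a barrier in free energy (harmonic, 1 atm) above the reactant at its lowest located minimum at M06-2X/def2-TZVP//B3LYP-D3(BJ)/def2-SVP in the gas phase that comes to 29.3 kcal/mol. As for the height, the blind forecast of 27.0 kcal/mol for the barrier in free energy (harmonic, 1 atm) above the reactant at its lowest located minimum at M06-2X/def2-TZVP//B3LYP-D3(BJ)/def2-SVP in the gas phase lies 2.3 kcal/mol under the calculated value.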